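`COc1ccc(/[CH:5]=[N+:4](/C)[O-:8])cc1.C1[CH:2]=[CH:6]1>>COc1ccc([C@@H:5]2[N:4](C)[O:8][C@H:6]3C[C@@H:2]23)cc1`

`C/[CH:5]=[N+:4](/C)[O-:8].C1[CH:2]=[CH:6]1>>C[C@@H:5]1[N:4](C)[O:8][C@H:6]2C[C@@H:2]12`

One class holds both reactions shown: taken from left to right as drawn, either one is a 1,3-dipolar cycloaddition of a nitrone to an alkene.

Both reactions use the same alkene, a three-membered carbon ring with its double bond between C2 and C6 and a methylene group bonded to both. Both also use the same nitrone core: C5 is double-bonded to N4, and N4 carries a methyl group and O8, with a positive formal charge on N4 and a negative one on O8. On the left-hand side of the 4-methoxyphenyl member and of the methyl member, the nitrone and the alkene stand as two separate molecules. The right-hand side of each member is one molecule with two fused rings: a five-membered ring of C5, N4, O8, C6 and C2, which shares the C2-C6 bond with the three-membered ring. Two bonds form in both members, C5-C2 and O8-C6. The C5-N4 double bond drops to a single bond, and so does the C2-C6 double bond. The formal charges on N4 and O8 are gone on the right-hand side. One group is changed, the group on C5. In the 4-methoxyphenyl member, C5 carries a benzene ring with a methoxy group at the position opposite C5; in the methyl member, C5 carries a methyl group. On the left-hand side this group stands on the double-bonded C5, and on the right-hand side on the ring carbon C5, bonded to N4 and C2. On both sides the group sits on an atom whose bonds change.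

The four reaction energies are computed at B3LYP-D3(BJ)/def2-SVP for the gas phase; reaction energies are ranked with their signs, the more negative being the lower, and not ranked at 1.0 kcal/mol or less apart; right-hand side less left-hand side, taken between the separate, relaxed molecules of the two sides: that is either member's reaction energy; the same structures, optimised at B3LYP-D3(BJ)/def2-SVP, are used for both kinds of energy, and the harmonic frequencies come from that level; the zero-point-corrected energy of a molecule is its electronic energy together with what its harmonic vibrations hold at absolute zero.

In electronic energy the reaction energy of the 4-methoxyphenyl member is -48.4 kcal/mol and that of the methyl member -52.1 kcal/mol, so that the methyl member lies 3.7 kcal/mol lower.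

The 4-methoxyphenyl member's reaction energy in the zero-point-corrected energy amounts to -43.8 kcal/mol, the methyl member's to -47.0 kcal/mol; the methyl member's reaction energy is the lower of the two, by 3.2 kcal/mol.

The difference, the methyl member's reaction energy less the 4-methoxyphenyl member's, is what a formal exchange would cost or give: the methyl member's reaction forwards together with the 4-methoxyphenyl member's backwards.

On going from electronic energy to the zero-point-corrected energy the reaction energy of the 4-methoxyphenyl member shifts by +4.6 kcal/mol, the one of the methyl member by +5.1 kcal/mol; the difference between the two changes by 0.5 kcal/mol, from -3.7 kcal/mol to -3.2 kcal/mol.

From 654 reactions of this class 542 pairs were formed and counted: the median shift of a reaction energy is 4.2 kcal/mol in size, the median change of a difference 0.3 kcal/mol; eight in ten differences change by 0.5 kcal/mol or less; ranking is possible in electronic energy for 389 pairs: in the zero-point-corrected energy the ranking comes out the same in 383, opposite in none, too close to call in 6; this pair is one of the pairs counted for the class.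

For one more pair from the class, take the difference as it stands in electronic energy and use that value in the zero-point-corrected energy: eight pairs out of ten stay within 0.5 kcal/mol; the lower member stays the lower in 383 of 389 pairs that can be ranked; for a single reaction energy the median shift is 4.2 kcal/mol: at least twice a difference's 0.3 kcal/mol; what is measured is the change of the kind of energy, not the error of the harmonic treatment.

For this pair the rule is off by 0.5 kcal/mol, a miss within the 0.5 kcal/mol that covers eight pairs in ten; the methyl member stays the lower member, in electronic energy and in the zero-point-corrected energy.

How often such an estimate holds was counted on some computed cases of the class; for further cases it may hold less often.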